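`CC(C)/[CH:6]=[S+:8]/[O-:9].C[C:5]#[CH:7]>>CC(C)[C@H:6]1[S:8][O:9][C:5](C)=[CH:7]1`

`CC(C)/[CH:6]=[S+:8]/[O-:9].FC(F)(F)[C:5]#[CH:7]>>CC(C)[C@H:6]1[S:8][O:9][C:5](C(F)(F)F)=[CH:7]1`

Read from left to right, both reactions drawn here are of one class: each is a 1,3-dipolar cycloaddition of a sulfine (a thiocarbonyl oxide) to an alkyne.

One group separates the two drawings: the alkyne of the methyl member carries a methyl group on C5, and the alkyne of the trifluoromethyl member carries a trifluoromethyl group on that atom. The other partner is the same sulfine in both reactions. It is a chain of C6, S8 and O9, with C6 double-bonded to S8, a positive charge on S8 and a negative charge on O9; C6 also bears an isopropyl group and one hydrogen. Each alkyne is a terminal one: C5 is triply bonded to C7, and C7 bears a hydrogen. In both reactions two new bonds form, C6-C7 and O9-C5, and no bond breaks outright as drawn. C6-S8 drops to a single bond, and C7-C5 drops to a double bond. The changed group therefore sits directly on an atom that gains a bond. Each product is a neutral five-membered ring of C6, S8, O9, C5 and C7, with a double bond between C5 and C7. The isopropyl group stays on C6, now a stereocentre. The methyl member's product has a methyl group on C5, and the trifluoromethyl member's product has a trifluoromethyl group there.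

Both members' barriers are counted from the separated molecules; which barrier is the lower is said only for gaps over 1.0 kcal/mol; both levels are asked on one set of geometries, optimised at B3LYP-D3(BJ)/def2-SVP; all barriers here are electronic energies in the gas phase.

At M06-2X/def2-TZVP the calculation gives 20.8 kcal/mol for the methyl member and 19.3 kcal/mol for the trifluoromethyl member; the trifluoromethyl member's is the lower by 1.5 kcal/mol.

At ωB97M-V/def2-TZVP one finds a barrier of 20.9 kcal/mol for the methyl member and of 19.2 kcal/mol for the trifluoromethyl member: the trifluoromethyl member has the lower one, by 1.7 kcal/mol.

The methyl member's barrier moves by +0.1 kcal/mol from M06-2X/def2-TZVP to ωB97M-V/def2-TZVP, the trifluoromethyl member's by -0.1 kcal/mol; with its sign, as the trifluoromethyl member's barrier less the methyl member's, the gap reads -1.5 kcal/mol and then -1.7 kcal/mol: a move of 0.2 kcal/mol.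

Among 566 counted pairs that 461 reactions of the class form, barriers move by 0.6 kcal/mol in the median, gaps by 0.2 kcal/mol, each taken without its sign; in eight of ten pairs the gap moves by 0.5 kcal/mol at most; among the 259 pairs with a called gap at M06-2X/def2-TZVP the order is the same at ωB97M-V/def2-TZVP for 251, the other way round for none and too close to call for 8; this pair is one of those counted.

With a further pair of the class in view, the gap at ωB97M-V/def2-TZVP is estimated as the gap at M06-2X/def2-TZVP, plus or minus 0.5 kcal/mol in eight cases of ten; against a gap's 0.2 kcal/mol, a barrier's own median move is 0.6 kcal/mol: twice as much or more; none of these numbers says how accurate either level is.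

For this pair the gap's move is 0.2 kcal/mol: within the 0.5 kcal/mol of eight in ten; and the order stands: the lower barrier is the trifluoromethyl member's at M06-2X/def2-TZVP and at ωB97M-V/def2-TZVP.

How often such an estimate holds was counted on some computed cases of the class; for further cases it may hold less often.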